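In `CC(C)/[CH:3]=[S+:5]/[O-:8]`, C3 bears an isopropyl group and one hydrogen. C3 is double-bonded to S5, and S5 carries O8, with a formal positive charge on S5 and a formal negative charge on O8. The partner, `CCOC(=O)C[C:4]#[CH:6]`, is an ethyl ester with a carbon-carbon triple bond at the end of its chain. C6 bears one hydrogen. C4 bears a methylene group, and this methylene stands between C4 and the ester group. In the reaction two bonds form: C3-C4 joins the carbon of the sulfur molecule to the substituted alkyne carbon, and O8-C6 joins its oxygen to the alkyne carbon that bears the hydrogen. C3-S5 drops to a single bond, and C4-C6 drops from a triple to a double bond. The product `CCOC(=O)C[C:4]1=[CH:6][O:8][S:5][C@H:3]1C(C)C` has a new five-membered ring that holds one sulfur and one oxygen. In this ring C3 is a stereocentre, C6 bears O8 and its hydrogen, and S5 and O8 carry no formal charge.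

For this reaction's class there is a card (a summary in numbers, counted over reactions of one class), made from 36 reactions that we computed ourselves; as drawn, each is a 1,3-dipolar cycloaddition of a sulfine (a thiocarbonyl oxide) to an alkyne; all of them pair a thiocarbonyl S-oxide with a terminal alkyne; where a reaction has more than one path, the card counts the one that bonds the substituted carbon of the alkyne to the carbon end of the dipole. The setting: electronic energy, ωB97M-V/def2-TZVP//B3LYP-D3(BJ)/def2-SVP, the gas phase; a barrier is measured from the separated molecules. The card's median barrier is 22.4 kcal/mol, and eight of ten of its barriers lie between 17.3 kcal/mol and 25.4 kcal/mol. Estimating each member by the median of all the others gives a mean absolute error of 3.2 kcal/mol, and 31% of the members come out within two kcal/mol. Estimated from the other members alone, this reaction's barrier is 23.0 kcal/mol. The barrier that the calculation finds for this reaction is 20.6 kcal/mol. This barrier lies inside the span in which eight of ten of the card's barriers lie. The estimate stands 2.4 kcal/mol too high, which is smaller than the 3.2 kcal/mol that the card errs by on the mean. At the saddle point, C3-C4 spans 2.26 Å to 2.40 Å over the card's middle eight tenths, is estimated at 2.32 Å and calculated at 2.29 Å; O8-C6 spans 1.99 Å to 2.11 Å over the card's middle eight tenths, is estimated at 2.05 Å and calculated at 2.05 Å.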